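Which bonds have to be made and broken in `COC(=O)[C:4]#[N+:5][S-:7].CS[CH:6]=[CH2:1]>>COC(=O)[C:4]1=[N:5][S:7][C@H:6](SC)[CH2:1]1`, and where does the barrier of this step stand among the steps of its class? As drawn, from left to right, this step is a 1,3-dipolar cycloaddition of a nitrile sulfide to an alkene. C4-C1 and S7-C6 are the two bonds to be made. C4-N5 and C1-C6 each give up one bond of a multiple bond, and nothing is broken outright: C4-N5 is drawn as a triple bond in the nitrile sulfide and as a double bond in the product, and C1-C6 drops to a single bond. The nitrile sulfide `COC(=O)[C:4]#[N+:5][S-:7]` is a chain of the three atoms C4, N5 and S7. C4 carries the methyl ester group through its carbonyl carbon, N5 bears the formal positive charge, and S7 bears the formal negative charge and has no other substituent. The alkene `[CH2:1]=[CH:6]SC` is methyl vinyl sulfide, and its two reacting carbons differ: C1 is a methylene end with two hydrogens, and C6 carries one hydrogen and the methylthio group. The sulfur of that group is a separate atom from S7 and stays out of the bond changes. As drawn, C4, the carbon with the ester group, joins the methylene end C1, and S7 joins C6, the carbon with the methylthio group. The product `COC(=O)[C:4]1=[N:5][S:7][C@H:6](SC)[CH2:1]1` holds a new five-membered ring of C4, N5, S7, C6 and C1, and N5 and S7 are neutral in it. C6 now bears S7 and the methylthio group, and it is a stereocentre as drawn. On geometries from B3LYP-D3(BJ)/def2-SVP throughout: electronic energies in the gas phase, with barriers from the complex of the two partners. From the separated molecules this step's barrier at M06-2X/def2-TZVP reads 4.3 kcal/mol; they first bind to a complex 7.2 kcal/mol below them, and from that complex the barriers here are counted. -0.1 kcal/mol: by so much this step's barrier moves from M06-2X/def2-TZVP, 11.5 kcal/mol, to ωB97M-V/def2-TZVP, 11.4 kcal/mol. The 667 steps of its class computed alike show -0.9 kcal/mol in the median for that change, eight of ten between -1.5 kcal/mol and -0.3 kcal/mol: this step lies over the upper end of that span. For a next step of this class computed alike: add the class's median to the barrier at M06-2X/def2-TZVP and allow for 0.6 kcal/mol: in eight of ten or more of these steps the sum lay that near the barrier at ωB97M-V/def2-TZVP. For this step the sum is 10.6 kcal/mol and the barrier at ωB97M-V/def2-TZVP 11.4 kcal/mol: 0.8 kcal/mol apart, outside the allowance; without the median added the miss is 0.1 kcal/mol; this step is one of the 667 steps counted.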